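In `CCC[C@H:2]([CH:9]=[CH2:1])[O:3][C:6](C)=[NH:7]>>CCC/[CH:2]=[CH:9]/[CH2:1][NH:7][C:6](C)=[O:3]`, C2 is the carbon that carries the oxygen O3; the same carbon bears a propyl chain, one hydrogen and the vinyl group made up of C9 and its methylene end C1. O3 links C2 to C6, and C6 bears a methyl group and the nitrogen N7, which holds one hydrogen and is joined to C6 by a double bond. On the right-hand side N7 is bonded to C1, and O3 is bonded to C6 alone. Reading the two sides against each other, N7-C1 forms and O3-C2 breaks. As drawn, C6-O3 rises to a double bond and C2-C9 rises to a double bond, whereas N7-C6 drops to a single bond and C9-C1 drops to a single bond. The propyl chain now stands on a carbon-carbon double bond, and the nitrogen carries C1, one hydrogen and C6. As drawn, from left to right, this step is a [3,3]-sigmatropic rearrangement of an allylic imidate to an amide (the Overman type).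

What does it cost to reach the saddle point between these two structures, what energy separates the two ends, and how far do these numbers differ from level to level? The saddle point and the minima on both sides were optimised at B3LYP-D3(BJ)/def2-SVP, and every other level named here is a single point on those geometries. At the saddle point the reacting atoms form a ring of six atoms, a chair. Unless something else is named, barriers are counted from the reactant at its lowest located minimum and given in electronic energy, in the gas phase, at B3LYP-D3(BJ)/def2-SVP. On the geometries' own level, the calculation gives a barrier of 35.1 kcal/mol at B3LYP-D3(BJ)/def2-SVP in the gas phase, in electronic energy, above the reactant at its lowest located minimum. For the two ends of the step, it finds a -18.1 kcal/mol reaction energy at B3LYP-D3(BJ)/def2-SVP in the gas phase, in electronic energy, between the reactant and the product, each at its lowest located minimum.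

What do the single points add? The next level is PBE0-D3(BJ)/def2-TZVP, which yields a barrier of 36.6 kcal/mol at PBE0-D3(BJ)/def2-TZVP//B3LYP-D3(BJ)/def2-SVP in the gas phase, in electronic energy, above the reactant at its lowest located minimum. Set against B3LYP-D3(BJ)/def2-SVP, PBE0-D3(BJ)/def2-TZVP//B3LYP-D3(BJ)/def2-SVP raises the barrier, counted from the reactant at its lowest located minimum, by 1.5 kcal/mol; both barriers are in electronic energy in the gas phase. For the two ends, the same single points carry a -18.7 kcal/mol reaction energy at PBE0-D3(BJ)/def2-TZVP//B3LYP-D3(BJ)/def2-SVP in the gas phase, in electronic energy, between the reactant and the product, each at its lowest located minimum. The remaining level is ωB97X-D/def2-SVP, and its single points place the saddle point at a barrier of 41.7 kcal/mol at ωB97X-D/def2-SVP//B3LYP-D3(BJ)/def2-SVP in the gas phase, in electronic energy, above the reactant at its lowest located minimum. Set against B3LYP-D3(BJ)/def2-SVP, ωB97X-D/def2-SVP//B3LYP-D3(BJ)/def2-SVP raises the barrier, counted from the reactant at its lowest located minimum, by 6.6 kcal/mol; both barriers are in electronic energy in the gas phase. The two ends of the step are then separated by a -19.2 kcal/mol reaction energy at ωB97X-D/def2-SVP//B3LYP-D3(BJ)/def2-SVP in the gas phase, in electronic energy, between the reactant and the product, each at its lowest located minimum.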